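What the forecaster could see: the structures, the bonds that change, the level and the medium. What it could not see: any number from the calculation. The step as drawn: `c1c(O[c:5]2[cH:2][cH:1]ccc2CNC(=O)c2n(C)nc(c2Cl)CC)c(C)ccc1.[CH3:7]>>C(c1c(c(n(n1)C)C(=O)NCC1=CC=[CH:1][C@H:2]([CH3:7])[C:5]1Oc1c(cccc1)C)Cl)C`. As drawn, the step is an addition of a small carbon radical to a carbon of a six-membered aromatic ring. Reading the labels, C7 is the methyl carbon and C2 is a ring carbon bearing a hydrogen. C5 sits next to C2 and carries the ether oxygen, and C1 is the ring neighbour on the other side of C2. C2-C7 forms, and nothing breaks as drawn. In the product as drawn, C1-C2 and C2-C5 are single bonds.

Now the forecaster's line of thought. The forecaster pictured a simple radical addition with an early transition state. It reasoned that the cost to the ring would be only partly repaid at that point. It expected the strong new bond to pay off beyond that point. It pictured spin spread over C5 and the other ortho and para positions. The forecaster argued that the oxygen on C5 should help slightly by stabilizing that spin. Against that, the oxygen should donate electrons into the ring, which would do little for a nucleophilic radical. The neighbouring group should add mild hindrance, but attack on the ring face should keep it small. The amide side chain was thought to have little influence. Dispersion attraction to this large molecule might lower the transition state a little. The forecaster concluded that the barrier should lie slightly below that for plain benzene. It reasoned that the forming bond should stay long at an early transition state.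

Now for the calculation. Barriers start from the isolated molecules, as gas-phase electronic energy. OrbMol v2 (a neural network potential) gave both energies and geometries.

This addition has a barrier that comes to 7.9 kcal/mol. The blind forecast of 7.5 kcal/mol for the barrier turned out 0.4 kcal/mol too low. The overall step carries a reaction energy that comes to -16.1 kcal/mol between the isolated, relaxed molecules of both sides. The barrier belongs to a single starting conformer.

On to the geometry, with the ring bonds at C2 in view. The calculation yields C2-C5 of length 1.39 Å at the start of the path, a C2-C5 distance of 1.41 Å at the saddle and a C2-C5 distance of 1.50 Å at the product end. The other ring bond at C2 shows C1-C2 measuring 1.39 Å at the path's start, a C1-C2 distance of 1.42 Å at the transition state and a C1-C2 distance of 1.50 Å at the product end.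

Last comes the new bond itself, with C2-C7 of length 1.55 Å at the path's end and a C2-C7 distance of 2.16 Å in the transition structure. The guess of 2.30 Å for C2-C7 proved 0.14 Å too long. The potential was built to copy ωB97M-V/def2-TZVPD. A shift fitted to DFT on related steps raised the energy of the separated reactants by four tenths of a kcal/mol.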